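`O=[C:3]1[N:5](Cc2ncco2)[C:8](=O)[N:9]1Cc1ncco1`

Let us start with what is on the board. Each ring nitrogen, N5 and N9, carries a methylene group that leads to an oxazole ring, and each ring carbon, C3 and C8, carries a carbonyl oxygen. The carbons and nitrogens alternate around a four-membered ring: C3 to N5, N5 to C8, C8 to N9, N9 back to C3. The step we want to think through is this one: `O=[C:3]1[N:5](Cc2ncco2)[C:8](=O)[N:9]1Cc1ncco1>>O=[C:3]=[N:5]Cc1ncco1.O=[C:8]=[N:9]Cc1ncco1`. As drawn, from left to right, this step is an uncatalysed gas-phase cycloreversion of an isocyanate dimer (a 1,3-diazetidine-2,4-dione). Reading the two sides against each other, N5-C8 breaks and C3-N9 breaks. The ring comes apart into two identical molecules, `O=C=NCc1ncco1`. N5-C3 rises to a double bond, and N9-C8 rises to a double bond, while the oxazole rings and methylene groups appear unchanged on both sides.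

Before any numbers, here is what one would expect from the structures alone. The forecaster reasoned that the two breaking bonds sat in equivalent environments, so both should stretch together. It expected the transition state to lie roughly midway, with neither bond in the lead. It pictured a single stage through one transition state, with no intermediate. The forecaster reasoned that cleaving the ring would call for heat, and it guessed a height for the barrier on those grounds.

Now to the calculation, and first to our conventions. Unless something else is named, an energy here is an electronic energy at B3LYP-D3(BJ)/def2-SVP in the gas phase, and a barrier is counted from the minimum at the reactant end of the path. The bond orders are of Wiberg's kind, in the IAO basis and the charges are IAO charges.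

We walk the path from the reactant end and keep our eyes on N5-C8 and C3-N9. 3% into the stretch of the path in which the bonds change, the electronic energy at B3LYP-D3(BJ)/def2-SVP in the gas phase stands at 13.7 kcal/mol above the minimum at the reactant end of the path; N5-C8 is 1.41 Å long (bond order 0.99), C3-N9 is 1.54 Å long (0.89). Next we ask the same of C3-N9 and N5-C8. 50% into that stretch the energy stands at 35.4 kcal/mol; N5-C8 is 1.55 Å long (bond order 0.74), C3-N9 is 2.11 Å long (0.35). At 50% of that stretch the path is not yet at its end: the energy there lies 30.2 kcal/mol above the minimum at the product end of the path. The calculation gives a reaction energy of 5.2 kcal/mol in electronic energy between the minima at the two ends of the path at B3LYP-D3(BJ)/def2-SVP in the gas phase.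

Where does the transition state lie? The transition state comes at 64% of the stretch of the path in which the bonds change. As for its character, the blind forecast that the transition state would be central does not hold: judged by how far the bond changes have come at the transition state, 66% on average (under 40% early, over 60% late), the transition state is late; the per cent of the stretch says where it lies on the way, which is another measure.

Do the two bonds change together or one after the other? The blind forecast that the two bonds would change together along the path does not hold: along the path N5-C8 lags behind C3-N9. Taking each bond in turn, C3-N9 reaches half of its change at 39% of the stretch of the path in which the bonds change, and N5-C8 reaches half of its change at 66% of that stretch.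

How many stages does the path take? The blind forecast that the path would run in one stage holds: the path runs in one stage.

How high is the climb? The climb comes out as a barrier of 38.8 kcal/mol in electronic energy above the minimum at the reactant end of the path at ωB97M-V/def2-TZVP//B3LYP-D3(BJ)/def2-SVP in the gas phase. Beside it stands a barrier of 38.3 kcal/mol in electronic energy above the minimum at the reactant end of the path at B3LYP-D3(BJ)/def2-SVP in the gas phase. The blind forecast of 38.0 kcal/mol for the barrier in electronic energy above the minimum at the reactant end of the path at B3LYP-D3(BJ)/def2-SVP in the gas phase was 0.3 kcal/mol too low, which counts as a hit.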